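`[BH3-:9][NH3+:6].C[C:3](C)=[N:5]c1ccccc1Cl`

What does swapping the aryl group on N5 do to a step that moves two hydrogens? I start from the structures. The hydrogen source is `[BH3-:9][NH3+:6]`. The partner is `C[C:3](C)=[N:5]c1ccccc1Cl` in the 2-chlorophenyl member and `C[C:3](C)=[N:5]c1c(F)c(F)c(F)c(F)c1F` in the pentafluorophenyl member. H9 moves from boron to carbon: B9-H9 breaks, H9-C3 forms. H6 moves from nitrogen to nitrogen: H6-N6 breaks, H6-N5 forms. C3-N5 drops to a single bond.

Now the change. The ring on N5 bears one chlorine beside its point of attachment in one member, and fluorine at all five free positions in the other. That ring sits directly on a reacting atom: N5 takes up H6. N5 is also bonded to C3, the atom that takes up H9. Does the barrier respond? Do the bonds stand differently at the transition state? Does the end of the step shift?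

One thing to fix now: energies are given in electronic energy at ωB97M-V/def2-TZVP//B3LYP-D3(BJ)/def2-SVP in the gas phase, unless something else is named, and a barrier is counted from the separated molecules. The barrier comes next. In the calculation, going from the pentafluorophenyl member to the 2-chlorophenyl member raises the barrier in electronic energy above the separated molecules at ωB97M-V/def2-TZVP//B3LYP-D3(BJ)/def2-SVP in the gas phase by 3.2 kcal/mol, from 11.2 kcal/mol to 14.4 kcal/mol.

Now the transition states. Bond orders are Wiberg bond orders in the IAO basis and charges are IAO charges, at B3LYP-D3(BJ)/def2-SVP. The transition state is early in both members. Then the overall progress and the charges on the reacting atoms. The two members are about the same in the mean share of their change in bond order that the four forming and breaking bonds have made, the charge on H6, the charge on N6, the charge on B9, the charge on H9, the charge on C3 and the charge on N5, all at the transition state. I take that as it stands and go bond by bond.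

The change sits on N5, and H6 is the hydrogen headed for N5. I ask about that transfer now. Has H6-N5 come as far as H6-N6? At the transition state of the 2-chlorophenyl member, H6-N5 and H6-N6 are about equally far along. The pentafluorophenyl member gets the same question. H6-N6 and H6-N5 are about equally far along at the transition state of the pentafluorophenyl member.

Then H9, on its way from B9 to C3. Has B9-H9 come as far as H9-C3? At the transition state of the 2-chlorophenyl member, B9-H9 and H9-C3 are about equally far along. I put the same question to the other member. At the transition state of the pentafluorophenyl member, B9-H9 and H9-C3 are about equally far along.

Now I set the two hydrogens against each other. In the 2-chlorophenyl member I take H9-C3 and H6-N5. H9-C3 and H6-N5 are about equally far along at the transition state of the 2-chlorophenyl member. In the pentafluorophenyl member I take B9-H9 against each bond to H6. At the transition state of the pentafluorophenyl member, B9-H9 is further along than H6-N5, and B9-H9 is further along than H6-N6 at the transition state of the pentafluorophenyl member.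

How evenly do the bonds change in the computed structures? The synchronicity at the transition state of the 2-chlorophenyl member, 0.95, is larger than that at the transition state of the pentafluorophenyl member, 0.87.

Then the end of the step. The products are `BN` with `CC(C)Nc1ccccc1Cl` or `CC(C)Nc1c(F)c(F)c(F)c(F)c1F`. Where does each member land in the calculation? The reaction energy in electronic energy between the separate, relaxed molecules of the two sides at ωB97M-V/def2-TZVP//B3LYP-D3(BJ)/def2-SVP in the gas phase for the 2-chlorophenyl member, -29.3 kcal/mol, is lower than that for the pentafluorophenyl member, -28.0 kcal/mol.

One check remains on the computed barrier pair, and I close with it. The barrier in electronic energy above the separated molecules at B3LYP-D3(BJ)/def2-SVP in the gas phase for the 2-chlorophenyl member, 6.4 kcal/mol, is higher than that for the pentafluorophenyl member, 2.4 kcal/mol.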